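`[CH:4]#[N+:3][CH2-:6].COC[C:5]#[CH:2]>>COC[C:5]1=[CH:2][CH2:6][N:3]=[CH:4]1`

`[CH:4]#[N+:3][CH2-:6].CCO[C:5]#[CH:2]>>CCO[C:5]1=[CH:2][CH2:6][N:3]=[CH:4]1`

As drawn, from left to right, either reaction is a 1,3-dipolar cycloaddition of a nitrile ylide to an alkyne.

The methoxymethyl member and the ethoxy member share one dipole, the nitrile ylide, in which N3 bears a formal positive charge and stands between the terminal carbon C4 and the methylene carbon C6, which bears a formal negative charge. Each partner is a terminal alkyne, with hydrogen on C2 and a substituent on C5. In both reactions the new bonds are C4-C5 and C6-C2, and no bond is drawn as breaking. C5-C2 and N3-C4 are each a triple bond in the reactants and a double bond in the products. The one change is the group on C5, an atom that gains a bond: the methoxymethyl member carries there a methylene linked to a methoxy oxygen, the ethoxy member an oxygen linked to an ethyl group. Each product is a five-membered ring with one nitrogen, a carbon-nitrogen double bond and a carbon-carbon double bond, and it keeps the group of its member.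

Both members' barriers are counted from the separated molecules; the numbers compared are electronic energies at B3LYP-D3(BJ)/def2-SVP; no lower barrier is named where the two lie within 1.0 kcal/mol; the geometries come from the gas phase for both media.

The barriers in the gas phase are 4.7 kcal/mol for the methoxymethyl member and 6.8 kcal/mol for the ethoxy member; between the two lies a gap of 2.1 kcal/mol, the methoxymethyl member being the lower.

In a conductor-like polarizable continuum model of toluene, the methoxymethyl member has a barrier of 5.7 kcal/mol and the ethoxy member one of 8.0 kcal/mol, a gap of 2.3 kcal/mol with the methoxymethyl member as the lower.

Set against the gas phase, the conductor-like model of toluene moves the methoxymethyl member's barrier by +1.0 kcal/mol and the ethoxy member's by +1.2 kcal/mol; the gap, the ethoxy member's barrier less the methoxymethyl member's, goes from +2.1 kcal/mol to +2.3 kcal/mol: a move of 0.2 kcal/mol.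

Among 242 counted pairs that 245 reactions of the class form, the median size of a barrier's move is 1.0 kcal/mol, that of a gap's move 0.2 kcal/mol; 0.5 kcal/mol or less is the move of eight gaps in ten; 167 of the pairs have a gap that is called in the gas phase: in the conductor-like model of toluene the order is kept in 159 of these, turned round in none and too close to call in 8; this pair is among those counted.

If a further pair of this class is in question, take the gap in the gas phase as the estimate of the gap in the conductor-like model of toluene, usually to within 0.5 kcal/mol; a barrier by itself moves by 1.0 kcal/mol in the median, at least twice as far as a gap (0.2 kcal/mol); the 0.5 kcal/mol comes from the spread of the gaps' moves and says nothing of the error of the continuum model.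

Worked on this pair: a move of 0.2 kcal/mol, within the allowance of 0.5 kcal/mol; and the order stands: the lower barrier is the methoxymethyl member's in the gas phase and in the conductor-like model of toluene.

How often such an estimate holds was counted on some computed cases of the class; for further cases it may hold less often.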